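Look first at the reactant, `[CH2:3]=[C:7](Cl)[CH2:6][O:5][C:9](=[CH2:1])OC`, and at what sits on its reacting atoms. C9 carries a methoxy group, is bonded to O5 and is doubly bonded to the methylene carbon C1. From O5 the chain runs on to the methylene carbon C6, then to C7, which bears the chlorine, and from there by a double bond to the methylene carbon C3. You have six atoms in that chain, and the only groups on it other than hydrogen are the methoxy group on C9 and the chlorine on C7.

What has to happen to reach the product, `[CH2:6]=[C:7](Cl)[CH2:3][CH2:1][C:9](=[O:5])OC`? C1-C3 forms and O5-C6 breaks. C9-O5 rises to a double bond, and C6-C7 rises to a double bond as well. C1-C9 drops to a single bond, and C7-C3 drops to a single bond. The ester group of the product stands at C9, and the chlorine stays on C7. Written with its labels, the reaction is `CO[C:9]([O:5][CH2:6][C:7](Cl)=[CH2:3])=[CH2:1]>>CO[C:9](=[O:5])[CH2:1][CH2:3][C:7](Cl)=[CH2:6]`.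

Where, then, is the fork? Both paths make and break these same bonds, and they go by the name of a shape. At the transition state the reacting atoms form a ring of six atoms, a chair on one path and a boat on the other.

What would you expect from the structures alone? The forecaster pictured the two fragments staggered around the ring in the chair. It reasoned that the two ends in the boat would sit over one another. The forecaster expected that substituents and lone pairs would come into closer contact in the boat, and it reasoned that this would raise the energy. The forecaster judged that the chlorine on C7 would not strongly discriminate between the two shapes. It reasoned that C1, C3 and C6 carried no substituent that could erode a chair advantage. The forecaster expected that the chair path would have the lower barrier, and it guessed a size for the gap.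

Unless something else is named, an energy here is an electronic energy at ωB97M-V/def2-TZVP on geometries from B3LYP-D3(BJ)/def2-SVP in the gas phase, and a barrier is counted from the reactant at its lowest located minimum. Now to the two barriers: the blind forecast that the chair path would have the lower barrier holds: the barrier in electronic energy above the reactant at its lowest located minimum at ωB97M-V/def2-TZVP//B3LYP-D3(BJ)/def2-SVP in the gas phase on the chair path, 25.4 kcal/mol, is lower than that on the boat path, 28.7 kcal/mol. The blind forecast of 4.0 kcal/mol for the gap by which the chair path would lie below the other, both barriers taken in electronic energy above the reactant at its lowest located minimum at ωB97M-V/def2-TZVP//B3LYP-D3(BJ)/def2-SVP in the gas phase, came out 0.7 kcal/mol too large, which counts as a hit.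

Where does that leave the two paths? The chair path is favoured over the boat path, of the paths computed, and the barrier in electronic energy above the reactant at its lowest located minimum at ωB97M-V/def2-TZVP//B3LYP-D3(BJ)/def2-SVP in the gas phase of the chair path lies 3.3 kcal/mol below that of the boat path.

What about the two ends of the reaction? Both paths run from one reactant to one product. The reaction energy in electronic energy between the separate, relaxed molecules of the two sides at ωB97M-V/def2-TZVP//B3LYP-D3(BJ)/def2-SVP in the gas phase on the boat path, -37.6 kcal/mol, and that on the chair path, -37.6 kcal/mol, are about the same.

Now look inside the transition states. Bond orders are Wiberg bond orders in the IAO basis and charges are IAO charges, at B3LYP-D3(BJ)/def2-SVP. How far along is each of them? The transition state is early in both paths. The two paths are about the same in the mean share of their change in bond order that the two forming and breaking bonds have made, the charge on O5, the charge on C6, the charge on C3 and the synchronicity, all at the transition state.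

What can you set side by side beyond that? Turn to C1, the methylene carbon bonded to C9. The charge on C1 at the chair transition state, -0.35 e, is more positive than that at the boat transition state, -0.38 e.

You can also place a second pair of barriers beside the first: the barrier in electronic energy above the reactant at its lowest located minimum at B3LYP-D3(BJ)/def2-SVP in the gas phase on the chair path, 21.3 kcal/mol, is lower than that on the boat path, 23.0 kcal/mol.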